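The question is how high the barrier of the step below comes out at several levels of theory, and how far those values differ.

The bonds at stake can be read off `C1COC([C:2]#[CH:6])O1.C[BH:1]C>>C[B:1](C)[C:2](C1OCCO1)=[CH2:6]`: C2-B1 forms, C6-H1 forms and B1-H1 breaks. C2-C6 is drawn as a triple bond on the left and as a double bond on the right. Boron keeps its two methyl groups. The alkyne carries a five-membered ring with two oxygen atoms. That ring stands on C2, and C6 is the terminal carbon, so boron ends up on the ring-bearing carbon and the hydrogen on the terminal one. The step drawn here, read from left to right, is a hydroboration of an alkyne by a free monomeric borane, boron and hydrogen adding to one side over four centres.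

The saddle point and the minima on both sides were optimised at B3LYP-D3(BJ)/def2-SVP in the gas phase; every other level here is a single point on those geometries. How high is the barrier at the level of the geometry? What does each single point make of the same saddle point? What reaction energy belongs to each level? And how far does each barrier stand from the one at the level of the geometry?

What follows is electronic energy at B3LYP-D3(BJ)/def2-SVP in the gas phase, with each barrier counted from the complex of the two partners, wherever nothing else is named. The calculation starts from a barrier that comes to 6.2 kcal/mol in electronic energy above the complex of the two partners at B3LYP-D3(BJ)/def2-SVP in the gas phase. The first single point brings a barrier that comes to 5.6 kcal/mol in electronic energy above the complex of the two partners at M06-2X/6-31G(d)//B3LYP-D3(BJ)/def2-SVP in the gas phase. Changing only the basis set of that single point brings a barrier that comes to 7.4 kcal/mol in electronic energy above the complex of the two partners at M06-2X/6-311+G(d,p)//B3LYP-D3(BJ)/def2-SVP in the gas phase. The third single point returns a barrier that comes to 7.5 kcal/mol in electronic energy above the complex of the two partners at ωB97X-D/6-311+G(d,p)//B3LYP-D3(BJ)/def2-SVP in the gas phase. The fourth single point returns a barrier that comes to 6.5 kcal/mol in electronic energy above the complex of the two partners at ωB97M-V/def2-TZVP//B3LYP-D3(BJ)/def2-SVP in the gas phase.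

Now the reaction energies, level by level in the same order. The geometry's own level has a reaction energy of -52.4 kcal/mol in electronic energy between the minima at the two ends of the path at B3LYP-D3(BJ)/def2-SVP in the gas phase. For the first single point, the step has a reaction energy of -50.3 kcal/mol in electronic energy between the minima at the two ends of the path at M06-2X/6-31G(d)//B3LYP-D3(BJ)/def2-SVP in the gas phase. For the second, the step has a reaction energy of -48.5 kcal/mol in electronic energy between the minima at the two ends of the path at M06-2X/6-311+G(d,p)//B3LYP-D3(BJ)/def2-SVP in the gas phase. The third single point brings a reaction energy of -50.9 kcal/mol in electronic energy between the minima at the two ends of the path at ωB97X-D/6-311+G(d,p)//B3LYP-D3(BJ)/def2-SVP in the gas phase. The fourth brings a reaction energy of -49.6 kcal/mol in electronic energy between the minima at the two ends of the path at ωB97M-V/def2-TZVP//B3LYP-D3(BJ)/def2-SVP in the gas phase.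

That leaves the shifts of the barrier against the geometry's own level, again in the same order. For the first single point, in electronic energy in the gas phase, the change from B3LYP-D3(BJ)/def2-SVP to M06-2X/6-31G(d)//B3LYP-D3(BJ)/def2-SVP moves the barrier, counted from the complex of the two partners, by 0.6 kcal/mol: the two values count as about the same. For the second, in electronic energy in the gas phase, the change from B3LYP-D3(BJ)/def2-SVP to M06-2X/6-311+G(d,p)//B3LYP-D3(BJ)/def2-SVP raises the barrier, counted from the complex of the two partners, by 1.2 kcal/mol. For the third, in electronic energy in the gas phase, the change from B3LYP-D3(BJ)/def2-SVP to ωB97X-D/6-311+G(d,p)//B3LYP-D3(BJ)/def2-SVP raises the barrier, counted from the complex of the two partners, by 1.3 kcal/mol. For the fourth, in electronic energy in the gas phase, the change from B3LYP-D3(BJ)/def2-SVP to ωB97M-V/def2-TZVP//B3LYP-D3(BJ)/def2-SVP moves the barrier, counted from the complex of the two partners, by 0.3 kcal/mol: the two values count as about the same.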